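Start at the reactant end of the path, before any bond has started to change, with two intact molecules on the left of this reaction: `C[C:1](F)=[C:5]=O.C1C[CH:2]=[CH:4]1>>C[C@@:1]1(F)[C:5](=O)[C@@H:4]2CC[C@H:2]12`. The step drawn here, read from left to right, is a [2+2] cycloaddition of a ketene with an alkene to a cyclobutanone.

The ketene is `C[C:1](F)=[C:5]=O`. Its backbone runs from C1 through C5 to the oxygen, with a double bond on each side of C5. C1 is the substituted end: it carries a methyl group and a fluorine, and no hydrogen. C5 carries no group apart from the oxygen. Note to self: keep these two apart. C1 is the carbon with the groups, and C5 is the future carbonyl carbon.

The alkene is cyclobutene, `C1C[CH:2]=[CH:4]1`. This molecule is a four-membered ring. Its double bond is C4-C2. C2 and C4 each carry one hydrogen and one ring methylene, and the two methylenes are bonded to each other.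

Now the pairing of the atoms. C1 goes to C2, and C5 goes to C4. Two bonds form: C1-C2 forms, and C5-C4 forms. Nothing is drawn as breaking outright. C1-C5 drops to a single bond, and C4-C2 drops to a single bond. The carbon-oxygen double bond is drawn double on both sides of the reaction. The labelled atoms close up in the order C1, C2, C4, C5 and back to C1.

Read the product off its structure: `C[C@@:1]1(F)[C:5](=O)[C@@H:4]2CC[C@H:2]12`. This molecule has two four-membered rings that share one bond. The shared bond is C4-C2. C1 now holds the methyl group, the fluorine, C5 and C2. C5 is the ketone carbon, bonded to C1 and C4. C4 and C2 each keep their hydrogen and their methylene and gain one new carbon neighbour. The methyl group and the fluorine stay on C1 all along the path, right next to the carbonyl carbon C5. The product is drawn with a defined configuration at C1, C2 and C4.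

The bond changes to keep in mind along the path: C1-C2 and C5-C4 are the forming pair, and C1-C5 and C4-C2 are the pair going from double to single.

How far a bond has come means the share that it has made of its change in Wiberg bond order between the path's two ends; energies are electronic, at B3LYP-D3(BJ)/def2-SVP, in the gas phase, counted from the complex of the two partners. The step has a barrier of 13.3 kcal/mol and a reaction energy of -41.4 kcal/mol. The saddle point in numbers: C1-C2 2.85 Å (bond order 0.16) and C5-C4 1.81 Å (bond order 0.53). 36%: so far, on the mean, the two forming bonds have come at the saddle point; over 53 steps of the class, computed alike, the median is 41%, and the middle eight tenths run from 26% to 49%: this step lies inside that span. Up to a reaction energy of -28.4 kcal/mol, their median, these steps make up the more downhill half, with saddle points at a median of 30%; the other half at 47%: in this class the bonds have come less far at the saddle points of the more downhill steps; this step is of the more downhill half. Its class beside two others computed alike, in the order of their median reaction energies; each gives that median and the median of how far the bonds have come at the saddle points: 158 steps of the kind a 1,3-dipolar cycloaddition of an azimine to an alkyne: -51.5 kcal/mol, 30%; this step's own class, 53 steps: -28.4 kcal/mol, 41%; 67 steps of the kind a [1,7]-sigmatropic hydrogen shift: -3.7 kcal/mol, 49%. In 0 of every 100 steps of this step's class the bond that stands in C1-C2's place is further along at the saddle point than the one in C5-C4's, in 100 the other way round; in 0 the two are level or no call can be made; in this step C5-C4 is the further along. Eight of ten or more of the steps of this step's class keep within 15 points of its median; allow for as much on a next step of the class; less far the more downhill that next step is.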